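In `C=C/[C:2](NC(=O)OC)=[CH:4]\[CH:5]=[CH:7]/[CH3:9]>>C=C[C@H:2](NC(=O)OC)/[CH:4]=[CH:5]\[CH:7]=[CH2:9]`, C2 carries the nitrogen of a methyl carbamate and a vinyl group, and a double bond joins it to C4. C9 stands at the other end of the chain as a methyl carbon, and H9 is one of its three hydrogens. H9-C9 breaks and H9-C2 forms. C4-C2 drops to a single bond, C7-C5 drops to a single bond, C5-C4 rises to a double bond and C9-C7 rises to a double bond. In the product as drawn, C2 carries the former H9, the nitrogen, the vinyl group and the chain ending at C9.

As drawn, from left to right, this step is a [1,5]-sigmatropic hydrogen shift.

How high is the barrier of this step? And which number deserves that name, when one saddle point can be quoted in several kinds of energy, at several levels and in several media?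

Throughout, the level is ωB97M-V/def2-TZVP//B3LYP-D3(BJ)/def2-SVP in the gas phase, the energies are given in electronic energy and a barrier is counted from the reactant at its lowest located minimum, unless something else is named. On that footing the step has a barrier of 42.9 kcal/mol in electronic energy above the reactant at its lowest located minimum at ωB97M-V/def2-TZVP//B3LYP-D3(BJ)/def2-SVP in the gas phase.

The bare electronic value is the start of a ladder of energies. With the vibrational ground state counted, the step has a barrier of 39.4 kcal/mol in electronic energy with zero-point energy above the reactant at its lowest located minimum at ωB97M-V/def2-TZVP//B3LYP-D3(BJ)/def2-SVP in the gas phase. Thermal terms lead on to a barrier of 38.7 kcal/mol in enthalpy above the reactant at its lowest located minimum at ωB97M-V/def2-TZVP//B3LYP-D3(BJ)/def2-SVP in the gas phase.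

The free energy of activation is the difference in Gibbs free energy between the saddle point and the reactant, the quantity that enters the rate constant of transition state theory. The harmonic treatment gives the step a barrier of 40.6 kcal/mol in free energy (harmonic, 1 atm) above the reactant at its lowest located minimum at ωB97M-V/def2-TZVP//B3LYP-D3(BJ)/def2-SVP in the gas phase. The treatment of the low modes then brings a barrier of 40.4 kcal/mol in free energy (low modes after Grimme, 1 atm) above the reactant at its lowest located minimum at ωB97M-V/def2-TZVP//B3LYP-D3(BJ)/def2-SVP in the gas phase. The other standard state brings a barrier of 40.6 kcal/mol in free energy (harmonic, 1 M) above the reactant at its lowest located minimum at ωB97M-V/def2-TZVP//B3LYP-D3(BJ)/def2-SVP in the gas phase. With the low modes treated, that standard state brings a barrier of 40.4 kcal/mol in free energy (low modes after Grimme, 1 M) above the reactant at its lowest located minimum at ωB97M-V/def2-TZVP//B3LYP-D3(BJ)/def2-SVP in the gas phase.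

What happens to the electronic barrier when the method changes and the structures stay? With the saddle point and the minima on both sides kept as optimised at B3LYP-D3(BJ)/def2-SVP, the barrier in electronic energy above the reactant at its lowest located minimum in the gas phase comes to 42.8 kcal/mol at B3LYP-D3(BJ)/def2-SVP, 46.5 kcal/mol at B3LYP/6-31G(d), 41.3 kcal/mol at PBE0-D3(BJ)/def2-SVP, 41.3 kcal/mol at PBE0-D3(BJ)/def2-TZVP and 42.9 kcal/mol at ωB97M-V/def2-TZVP.

Where does the barrier stand once a continuum surrounds the molecule? Two solvents serve as examples. Going from the gas phase to the SMD (solvation model based on density) continuum model of acetonitrile at B3LYP-D3(BJ)/def2-SVP, in electronic energy, moves the barrier, counted from the reactant at its lowest located minimum, by 0.1 kcal/mol: the two values count as about the same. Going from the gas phase to the SMD (solvation model based on density) continuum model of toluene at B3LYP-D3(BJ)/def2-SVP, in electronic energy, moves the barrier, counted from the reactant at its lowest located minimum, by 0.2 kcal/mol: the two values count as about the same.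

The step closes on a reaction energy that comes to 7.3 kcal/mol in electronic energy between the minima at the two ends of the path at B3LYP-D3(BJ)/def2-SVP in the gas phase. It also shows a reaction energy that comes to 4.2 kcal/mol in electronic energy between the minima at the two ends of the path at ωB97M-V/def2-TZVP//B3LYP-D3(BJ)/def2-SVP in the gas phase.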